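Let us put up what the forecaster saw, with nothing else on the board: `c1(-c2oc(cc2)C[N:2](Cc2ccccc2)CCC[CH2:4][Br:1])n(CC(=O)NN)c2c(n1)cccc2>>n1(CC(=O)NN)c(-c2oc(cc2)C[N+:2]2([CH2:4]CCC2)Cc2ccccc2)nc2c1cccc2.[Br-:1]`. The forecaster thought of charge straight away: a neutral molecule would have to give a separated cation and anion.

As drawn, the step is a ring closure in which an amine displaces bromide from its own chain. We can read the rest off the drawing. A chain of four carbons runs out from N2, and Br1 sits on its terminal carbon, C4. Two bonds change: N2-C4 forms and C4-Br1 breaks. In the product a five-membered ring contains the positive nitrogen, and bromide stands apart as an anion.

How high should the climb be? The forecaster expected the separating charges to cost energy. Against that, it argued that bromide would be a good leaving group with a weak bond to carbon. It also judged that N2 would be a fairly basic amine. The forecaster reasoned that the tether would help too, since no separate partners would need to approach. The departing bromide should also feel an electrostatic pull from the developing ammonium centre. All of these features were expected to lower the cost.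

What should the transition state look like? The forecaster expected C4-Br1 to be clearly stretched, since it judged substantial ionisation to be necessary. It also expected N2-C4 to be advanced, since a strong nucleophilic push would be needed to offset the charge separation.

Now we turn to the numbers. OrbMol v2 (a neural network potential) yielded both geometries and energies. For everything that comes next, values are gas-phase electronic energy, counted from the minimum on the reactant side, where nothing else is named.

The computation finds a barrier of 21.8 kcal/mol. The blind guess of 23.0 kcal/mol for the barrier lies 1.2 kcal/mol over the calculated value. Beside that climb we write a reaction energy that comes to 1.0 kcal/mol from the first minimum to the last, where the products remain together as an ion pair. The path was traced from a single starting conformer.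

Next we look at the two changing bonds. The bond orders are of Wiberg's kind, by GFN2-xTB. The computed structure carries a bond order of 0.31 for N2-C4 in the transition state and a bond order of 0.56 for C4-Br1.

Let us take the breaking bond and its lengths. We read C4-Br1 measuring 1.97 Å at the reactant end of the path, and beside it we write C4-Br1 measuring 2.47 Å at the saddle point. The guess of 2.55 Å for C4-Br1 is 0.08 Å longer than the calculated value.

The forming bond remains on the board. The optimised structures show N2-C4 measuring 1.51 Å in the path's last minimum and N2-C4 measuring 2.08 Å in the transition structure. The forecast of 2.05 Å for N2-C4 is 0.03 Å shorter than the calculated value. The potential was fitted to ωB97M-V in def2-TZVPD. The uphill reaction energy belongs to the gas phase. A polar solvent stabilises the ammonium and bromide ions, and there such a ring closure runs downhill.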